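In `N#Cc1ccc([C:5]#[N+:7][S-:8])cc1.CS[CH:9]=[CH2:3]>>CS[C@@H:9]1[S:8][N:7]=[C:5](c2ccc(C#N)cc2)[CH2:3]1`, the bonds to be made are C5-C3 and S8-C9, and the two multiple bonds that supply them are C5-N7 and C3-C9.

As drawn, from left to right, this step is a 1,3-dipolar cycloaddition of a nitrile sulfide to an alkene.

The nitrile sulfide `N#Cc1ccc([C:5]#[N+:7][S-:8])cc1` is drawn as a three-atom unit of C5, N7 and S8, with a triple bond between C5 and N7, a formal positive charge on N7 and a formal negative charge on S8. C5 carries a benzene ring, and that ring holds a cyano group in the para position. The alkene `[CH2:3]=[CH:9]SC` is methyl vinyl sulfide, and its double bond joins C9 and C3. C9 carries one hydrogen and a methylthio group, attached through its sulfur atom. C3 is the methylene end of the alkene, with two hydrogens.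

The two ends of the three-atom unit meet the two alkene carbons in one definite pairing. C5-C3 forms between the carbon that bears the benzene ring and the methylene end. S8-C9 forms between the anionic sulfur and the carbon that bears the methylthio group. In the product, C5-N7 drops to a double bond and C3-C9 drops to a single bond. The formal charges on N7 and S8 are gone from the drawn product.

The product `CS[C@H:9]1[CH2:3][C:5](c2ccc(C#N)cc2)=[N:7][S:8]1` contains a five-membered ring made of one sulfur, one nitrogen and three carbons. Read around this ring, the atoms run C9, S8, N7, C5, C3, and the sulfur-nitrogen link of the reactant remains part of it. C5 keeps the benzene ring with its cyano group and is now doubly bonded to N7. C3 is a ring methylene between C5 and C9. C9 now bears two sulfur atoms, S8 in the ring and the methylthio sulfur outside it, along with one hydrogen and C3. These four different substituents make C9 a stereocentre, and the product is drawn as one configuration at that carbon.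

Counted from the complex of the two partners, the energies are electronic, at B3LYP-D3(BJ)/def2-SVP in the gas phase; how far a bond has come is measured by the share made of its change in Wiberg bond order from end to end of the path.

11.0 kcal/mol is the barrier, -36.0 kcal/mol the reaction energy.

The saddle point in numbers: C5-C3 2.22 Å (bond order 0.29) and S8-C9 3.02 Å (bond order 0.17).

On the mean the two forming bonds have come 24% of their way at the saddle point; the 410 steps of its class computed alike show a median of 27%, eight of ten between 22% and 32%: this step lies inside that span.

Up to a reaction energy of -33.6 kcal/mol, their median, these steps make up the more downhill half, with saddle points at a median of 26%; the other half at 29%: in this class the bonds have come less far at the saddle points of the more downhill steps; this step is of the more downhill half.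

From class to class: of the 87 classes computed alike, the third whose median reaction energies are the most downhill (-107.9 kcal/mol to -31.5 kcal/mol) has its classes' saddle points at a median of 27%, the middle third 39%, the third at the uphill end (-9.5 kcal/mol to +39.7 kcal/mol) 51%; this step's class, at -33.6 kcal/mol, is of the first third; for related steps textbooks know this direction, the more downhill the earlier the saddle point, as the Hammond postulate.

In this step's class the bonds have come within 5 points of the class's median in eight of ten or more of the steps: so much to allow for on a next step of the class; less far the more downhill that next step is. This step's reaction energy is better taken from ωB97M-V/def2-TZVP, which on the same geometries gives -46.2 kcal/mol. At ωB97M-V/def2-TZVP the median reaction energy for this step's class would be about -44 kcal/mol in place of -33.6 kcal/mol.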